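`C/[N:6]=[CH:4]\N.N[NH:2][CH:7]=O`

The bonds to be changed here are C4-C7, N6-N2, N2-C7 and C4-N6, in this reaction: `C/[N:6]=[CH:4]\N.N[NH:2][CH:7]=O>>C[N:6]([C@@H:4](N)[CH:7]=O)[NH:2]N`. A carbon-carbon bond forms, a nitrogen-nitrogen bond forms, a carbon-nitrogen bond breaks and a carbon-nitrogen double bond becomes a single bond: this pattern the step shares with the other members of its class, steps that start from two molecules, all from a public data set, all recomputed alike. For the class it counts which bonds change and which of them share an atom, nothing else in the molecules; no member has more than 10 non-hydrogen atoms.

One partner, `C/[N:6]=[CH:4]\N`, is a formamidine. Its imine nitrogen N6 bears a methyl group and is double-bonded to C4, and C4 bears one hydrogen and an amino group. The other partner, `N[NH:2][CH:7]=O`, is the hydrazide of formic acid. Its N2 bears one hydrogen and a terminal amino group and is joined to C7, the carbon of a formyl group with one hydrogen and a carbonyl oxygen. N2-C7 breaks, and the formyl carbon C7 is taken up by C4, where C4-C7 forms. N2 goes over to the imine nitrogen, where N6-N2 forms, and C4-N6 drops to a single bond. At the saddle point the reacting atoms C4, N6, N2 and C7 form a ring of four atoms. In the product, `C[N:6]([NH:2]N)[C@@H:4](N)[CH:7]=O`, C4 now bears one hydrogen, an amino group, the formyl group and N6. N6 bears the methyl group, C4 and N2, and N2 carries one hydrogen and the terminal amino group, which makes a run of three nitrogen atoms. C4 is drawn there as a stereocentre of one configuration.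

Electronic energies in the gas phase, barriers from the separated molecules; both levels on geometries from B3LYP-D3(BJ)/def2-SVP. At M06-2X/def2-TZVP this step's barrier is 83.7 kcal/mol, at ωB97M-V/def2-TZVP 82.1 kcal/mol: a move by -1.6 kcal/mol. For that change the class's median is -1.7 kcal/mol over 44 steps computed alike; eight of ten lie between -2.5 kcal/mol and -0.9 kcal/mol; this step lies inside that span. What carries over to a next step computed alike is the barrier at M06-2X/def2-TZVP plus the class's median, with an allowance of 0.8 kcal/mol, as an estimate of the barrier at ωB97M-V/def2-TZVP: eight of ten or more of the counted steps lay inside. This step's own barriers, 83.7 kcal/mol at M06-2X/def2-TZVP and 82.1 kcal/mol at ωB97M-V/def2-TZVP, differ by 1.6 kcal/mol; once the median is added the distance is 0.1 kcal/mol (the sum: 82.0 kcal/mol): within the allowance. This step is one of the 44 steps counted.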